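In `CC(=O)[N-:2]/[N+:3](C)=[N:7]/C(F)F.CC(=O)[C:4]#[CH:8]>>CC(=O)[N:2]1[N:3](C)[N:7](C(F)F)[CH:8]=[C:4]1C(C)=O`, the bonds to be made are N7-C8 and N2-C4, and nothing breaks outright. The step drawn here, read from left to right, is a 1,3-dipolar cycloaddition of an azimine to an alkyne. N7-N3, double in the azimine, drops to a single bond, and C8-C4, triple in the alkyne, is a double bond in the product. The azimine is a chain of three nitrogen atoms. N2, at one end, bears the formal negative charge and an acetyl group; N3, in the middle, bears the formal positive charge and a methyl group; N7, at the other end, bears a difluoromethyl group. The alkyne is a four-carbon ketone: C8 is its terminal carbon and carries a hydrogen, while C4 carries the acetyl group. The pairing as drawn joins the end of the chain that bears the difluoromethyl group to the hydrogen-bearing carbon, and the end that bears the acetyl group to the acetyl-bearing carbon. The product is a five-membered ring of three nitrogen atoms and two carbon atoms, with N3 joined by single bonds to N2 and N7, and no atom in it carries a formal charge. Its two acetyl groups stand on the neighbouring ring atoms N2 and C4. Each barrier stands above the separated molecules; one level serves throughout, B3LYP-D3(BJ)/def2-SVP, and the energies are electronic; the structures are the gas-phase ones throughout, and a solvent model is laid on them in single-point calculations. This step's barrier stands at 3.2 kcal/mol in the gas phase and at 5.8 kcal/mol in a conductor-like polarizable continuum model of acetonitrile: a change of +2.6 kcal/mol. Taking the 406 counted steps of the class together, eight of ten shifts lie from +1.4 kcal/mol to +5.9 kcal/mol, around a median of +3.6 kcal/mol; this step belongs to those counted and lies within that span. As for a further step of this class, the barrier in the conductor-like model of acetonitrile is estimated as the one in the gas phase plus 3.6 kcal/mol; the margin on that is 2.3 kcal/mol (so far does the span reach from its median); what the margin covers is the shift's spread among the counted steps, not a model's error; at 2.3 kcal/mol the margin is over half of the median's 3.6 kcal/mol: the rule says which way the barrier shifts rather than how far. Worked through for this step, 3.2 kcal/mol plus 3.6 kcal/mol equals 6.8 kcal/mol, while the conductor-like model of acetonitrile gives 5.8 kcal/mol; the gap, 1.0 kcal/mol, lies inside the margin; had nothing been added, 2.6 kcal/mol would lie between the two.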